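`C[c:8]1[cH:7][cH:1]c(=O)o[cH:4]1.CC(C)(C)[C:9]#[CH:5]`

Which bonds have to be made and which broken to join C1 to C5 and C4 to C9? Read the reaction as drawn: `C[c:8]1[cH:7][cH:1]c(=O)o[cH:4]1.CC(C)(C)[C:9]#[CH:5]>>CC(C)(C)[C:9]1=[CH:5][C@@H:1]2C(=O)O[C@H:4]1[C:8](C)=[CH:7]2`. As drawn, from left to right, this step is a Diels-Alder reaction of a 2-pyrone with an alkyne.

What do you have on the left? `C[c:8]1[cH:7][cH:1]c(=O)o[cH:4]1` is the pyrone, a six-membered ring of five carbons and one oxygen. A methyl group sits on C8. C1 carries a hydrogen and is bonded to the carbonyl carbon, and C4 carries a hydrogen and is bonded to the ring oxygen. `[CH:5]#[C:9]C(C)(C)C` is the alkyne: C5 carries a hydrogen and C9 a tert-butyl group.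

And on the right? You have one molecule, the bicycle `C[C:8]1=[CH:7][C@@H:1]2[CH:5]=[C:9](C(C)(C)C)[C@H:4]1OC2=O`. C1 and C4 are its bridgeheads, linked by three bridges: C5-C9, C7-C8 and the ester group.

What is new? C1-C5 forms, and C4-C9 forms. What is gone? As drawn, no bond breaks outright; the changes lie in bond order. C1-C7 drops to a single bond, and C8-C4 drops to a single bond. C7-C8 rises to a double bond. C5-C9, a triple bond in the alkyne, is a double bond in the product.

A reaction energy is the difference between the separate, relaxed molecules of the two sides; only the level of the energy changes: the geometries are those of B3LYP-D3(BJ)/def2-SVP; electronic energies in the gas phase are used throughout. This step's reaction energy is -39.0 kcal/mol at B3LYP-D3(BJ)/def2-SVP and -32.0 kcal/mol at B3LYP-D3(BJ)/def2-TZVP, a shift of +7.0 kcal/mol. For this class (389 counted steps), the shift has a median of +7.0 kcal/mol, eight of ten from +6.3 kcal/mol to +8.0 kcal/mol; this step, one of those counted, lies inside that span. For a further step in this class, add 7.0 kcal/mol to its reaction energy at B3LYP-D3(BJ)/def2-SVP to estimate the one at B3LYP-D3(BJ)/def2-TZVP, allowing 1.0 kcal/mol, that span's farthest reach from its median; the margin is on the shift between the two levels alone, not on how accurate either level is. On this step -39.0 kcal/mol plus 7.0 kcal/mol gives -32.0 kcal/mol, which is the value computed at B3LYP-D3(BJ)/def2-TZVP to the tenth. This step's reaction energy is better taken from ωB97M-V/def2-TZVP, which on the same geometries gives -41.2 kcal/mol.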